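In the step `FC(F)(F)[C:2]([CH:9]=[C:10]=[O:6])=[O:3].FC(F)(F)[C:7]#[CH:5]>>FC(F)(F)[c:2]1[cH:9][c:10](=[O:6])[cH:5][c:7](C(F)(F)F)[o:3]1`, which bonds have to be made and broken, between which labelled atoms, and how high is the barrier of the step?

The step drawn here, read from left to right, is a [4+2] cycloaddition of an alpha-oxoketene with an alkyne to a 4H-pyran-4-one.

Two bonds have to be made, O3-C7 and C10-C5, and as drawn none has to break. The remaining changes are changes of order. C2-C9 rises to a double bond. O3-C2 drops to a single bond, and C9-C10 drops to a single bond. C7-C5 is a triple bond in the alkyne and drops to a double bond. O6-C10 is drawn as a double bond on both sides of the arrow.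

The oxoketene supplies the four-atom chain O3, C2, C9, C10. O3 is the ketone oxygen, double-bonded to C2. C2 also bears a trifluoromethyl group and is bonded to C9. C9 carries one hydrogen and is double-bonded to C10, the central carbon of the ketene, whose other double bond goes to O6. The other molecule is a terminal alkyne: C5 carries one hydrogen, and C7 carries a trifluoromethyl group. The ketone oxygen O3 is thus joined to the substituted alkyne carbon C7, and the ketene carbon C10 to the hydrogen-bearing carbon C5.

The product holds a new six-membered ring of O3, C2, C9, C10, C5 and C7, in which O3 now stands between C2 and C7, the two carbons bearing trifluoromethyl groups, and C10 bears the carbonyl oxygen O6.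

Barriers from the separated molecules, in electronic energy, in the gas phase, on geometries optimised at B3LYP-D3(BJ)/def2-SVP.

Between B3LYP-D3(BJ)/def2-SVP and ωB97M-V/def2-TZVP this step's barrier moves by +8.0 kcal/mol: from 14.8 kcal/mol to 22.8 kcal/mol.

The class's own record, 127 steps computed alike: a median move of +7.4 kcal/mol, eight of ten from +6.1 kcal/mol to +8.2 kcal/mol: this step lies inside that span.

In eight of ten or more of these steps the class's median, added to the barrier at B3LYP-D3(BJ)/def2-SVP, gave the barrier at ωB97M-V/def2-TZVP to within 1.3 kcal/mol: on a next step of the class computed alike allow for that much.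

This step's own sum, 22.2 kcal/mol, misses its barrier at ωB97M-V/def2-TZVP by 0.6 kcal/mol: within the allowance; taken as it is, the barrier at B3LYP-D3(BJ)/def2-SVP misses that at ωB97M-V/def2-TZVP by 8.0 kcal/mol; this step is one of the 127 steps counted.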